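How much does the barrier of the ring closure `CC(C)C[C:8]#[N+:7][N-:3]/[C:9](C)=[N:1]/C1CC1>>CC(C)C[c:8]1[n:1](C2CC2)[c:9](C)[n:3][n:7]1` change when the isobutyl group on C8 gives way to a cyclopropyl group? The drawing shows the isobutyl member, which starts from `C/[C:9](=[N:1]\C1CC1)[N-:3][N+:7]#[C:8]CC(C)C` and ends as `C[c:9]1[n:3][n:7][c:8](CC(C)C)[n:1]1C1CC1`. The cyclopropyl member starts from `C/[C:9](=[N:1]\C1CC1)[N-:3][N+:7]#[C:8]C1CC1` and ends as `C[c:9]1[n:3][n:7][c:8](C2CC2)[n:1]1C1CC1`. The rest of the two molecules is the same: a methyl group on C9, a cyclopropyl ring on N1, and the run of atoms N7, N3, C9, N1 leading away from C8. In the reactant, C8 is triple-bonded to N7, N7 carries the positive charge and N3 the negative one. C8-N1 is the one new bond, and it closes a five-membered ring of C8, N7, N3, C9 and N1. The group that varies sits directly on C8, an atom that gains a bond. In the isobutyl member C8 carries a methylene end, in the cyclopropyl member a ring carbon.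

That leaves three things open. How high is the barrier in each member? How far has the new bond come at the top of that barrier? And where does each step end?

For the energies, here the level is ωB97M-V/def2-TZVP//B3LYP-D3(BJ)/def2-SVP in the gas phase, energies are told in electronic energy and a barrier is measured from the reactant at its lowest located minimum, save where something else is named. For the two members the calculation finds that from the cyclopropyl member to the isobutyl member the barrier in electronic energy above the reactant at its lowest located minimum at ωB97M-V/def2-TZVP//B3LYP-D3(BJ)/def2-SVP in the gas phase goes up by 1.9 kcal/mol, from 2.8 kcal/mol to 4.7 kcal/mol.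

Now the transition states, with the new bond as the thing to look at. For that bond, the bond orders are of Wiberg's kind, in the IAO basis, at B3LYP-D3(BJ)/def2-SVP. How far has C8-N1 got at each saddle point? The share of its change in bond order that C8-N1 has made at the transition state of the cyclopropyl member, 11%, and that at the transition state of the isobutyl member, 12%, are about the same. Placed along the path, the transition state is early in both members.

Both molecules finish as the drawn five-membered ring, with the methyl group on C9 and the varied group still on C8. At that end of the step, the reaction energy in electronic energy between the reactant and the product, each at its lowest located minimum at ωB97M-V/def2-TZVP//B3LYP-D3(BJ)/def2-SVP in the gas phase for the cyclopropyl member, -63.2 kcal/mol, is lower than that for the isobutyl member, -60.2 kcal/mol.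

A second pair of barriers comes from the geometry calculations themselves, and the reader can lay it beside the first: the barrier in electronic energy above the reactant at its lowest located minimum at B3LYP-D3(BJ)/def2-SVP in the gas phase for the isobutyl member, 6.2 kcal/mol, is higher than that for the cyclopropyl member, 4.5 kcal/mol.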